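The bonds to be made and broken in this step are read from its labels: `CC(=O)[N-:9][N+:3](C)=[CH2:4].O=C[CH:5]=[CH2:7]>>CC(=O)[N:9]1[N:3](C)[CH2:4][CH2:7][C@H:5]1C=O`. The step drawn here, read from left to right, is a 1,3-dipolar cycloaddition of an azomethine imine to an alkene. On the left stand two separate molecules, and on the right stands one. The azomethine imine carries a negative formal charge on N9 and a positive one on N3, and N3 is doubly bonded to the methylene carbon C4. An acetyl group stands on N9 and a methyl group on N3. The alkene is a three-carbon aldehyde: its double bond joins the terminal methylene carbon C7 to C5, and C5 bears the formyl group. Two bonds form. C4-C7 joins the methylene end of the azomethine imine to the methylene end of the alkene, and N9-C5 joins the acetyl-bearing nitrogen to the formyl-bearing carbon. C4-N3 drops to a single bond, and C7-C5 drops to a single bond. N9 has two neighbours in the azomethine imine and three in the product, the new one being C5. The product is a saturated five-membered ring with two neighbouring nitrogen atoms, neither of which carries a formal charge. The ring runs N9, N3, C4, C7, C5 and back to N9. The product is drawn with a defined configuration at C5. Each reaction energy is the difference between the separate, relaxed molecules of the two sides: what the product side has, less what the reactant side has; in this class two molecules become one; the level is B3LYP-D3(BJ)/def2-SVP in the gas phase, for geometries and harmonic frequencies too; each species counts as an ideal gas at 1 atm, 298.15 K. This step's reaction energy is -46.9 kcal/mol in electronic energy and -28.9 kcal/mol in free energy: a correction of +18.0 kcal/mol. +14.4 kcal/mol is the entropy term by itself: two freely moving molecules have become one, which trades translation and rotation for vibration; the remaining +3.6 kcal/mol of the correction comes from zero-point energy and thermal enthalpy. Taking every class together, over 22,021 computed steps in which two molecules become one, none larger than 28 non-hydrogen atoms, the median of the corrections is +18.1 kcal/mol and four in five fall between +16.1 kcal/mol and +19.7 kcal/mol; where no class is known, add 18.1 kcal/mol to the electronic reaction energy and keep a margin of 2.0 kcal/mol. That margin comes from the classes counted, most of them cycloadditions, and does not hold for every class: many steps that join two molecules add only about 15 kcal/mol. Counting this class alone, 238 steps give a median correction of +18.7 kcal/mol, four in five between +17.7 kcal/mol and +19.7 kcal/mol; the step told here stands inside that range. The reaction energy in free energy of a further step of this class is estimated by its electronic reaction energy plus 18.7 kcal/mol, the margin being 1.0 kcal/mol, as far as that range reaches from the median; neither margin says how accurate a reaction energy is at this level: each measures the spread of the correction. The coarser rule, worked on this step, gives -28.8 kcal/mol where the calculation has -28.9 kcal/mol: 0.1 kcal/mol apart, inside the coarser rule's margin of 2.0 kcal/mol. The class's rule, worked likewise: -46.9 kcal/mol plus 18.7 kcal/mol gives -28.2 kcal/mol, 0.7 kcal/mol from the computed -28.9 kcal/mol, inside the class's margin of 1.0 kcal/mol; here the coarser rule comes nearer.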